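`C1CCC([c:9]2[n:6][n:2][cH:8][n:3][n:4]2)C1.CO[C:5]#[CH:10]>>CO[C:5]1=[CH:10][C@H:8]2[N:2]=[N:6][C@:9]1(C1CCCC1)[N:4]=[N:3]2`

`C1CCC([c:9]2[n:6][n:2][cH:8][n:3][n:4]2)C1.C[C:5]#[CH:10]>>C[C:5]1=[CH:10][C@@H:8]2[N:2]=[N:6][C@@:9]1(C1CCCC1)[N:4]=[N:3]2`

As drawn, from left to right, either reaction is a Diels-Alder reaction of an azine with an alkyne.

The group on C5 is the single change: the methoxy member carries a methoxy group there, attached through its oxygen, and the methyl member carries a methyl group. The azine is the same molecule in both members, a six-membered ring of four nitrogen atoms and two carbon atoms. Its ring runs C9, N6, N2, C8, N3, N4 and back to C9; C9 bears a cyclopentyl group and C8 bears a hydrogen. The alkyne in each member is terminal: C5 and C10 share the triple bond, and C10 bears a hydrogen. In both members two bonds form, C8-C10 and C9-C5, so the alkyne spans the two carbon atoms of the azine ring, and no bond is drawn as breaking. The changed group therefore sits directly on a reacting atom, C5, which gains the bond to C9. The product of each member is a bicyclic molecule with C8 and C9 as bridgeheads, joined by three bridges of two atoms each: N2-N6, N3-N4 and C10-C5, each drawn as a double bond. The bonds C8-N2, C8-N3, N4-C9 and N6-C9 are drawn single in the product. C9 keeps its cyclopentyl group, C8 and C10 keep their hydrogens, and the methoxy or methyl group stays on C5, next to the bridgehead C9.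

Two barriers that lie 1.0 kcal/mol or less apart count as too close to call; both members' barriers are counted from the separated molecules; the numbers compared are electronic energies in the gas phase; the energies at both levels rest on the geometries optimised at B3LYP-D3(BJ)/def2-SVP.

At B3LYP-D3(BJ)/def2-SVP one finds a barrier of 12.8 kcal/mol for the methoxy member and of 15.0 kcal/mol for the methyl member: the methoxy member has the lower barrier, by 2.2 kcal/mol.

The methoxy member's barrier stands at 17.4 kcal/mol and the methyl member's at 19.7 kcal/mol at ωB97M-V/def2-TZVP; the gap is 2.3 kcal/mol, and the lower barrier is the methoxy member's.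

The barriers move by +4.6 kcal/mol for the methoxy member and by +4.7 kcal/mol for the methyl member between B3LYP-D3(BJ)/def2-SVP and ωB97M-V/def2-TZVP; the gap, the methyl member's barrier less the methoxy member's, goes from +2.2 kcal/mol to +2.3 kcal/mol: a move of 0.1 kcal/mol.

Taking the counted pairs of the class together, 150 pairs of 119 reactions, 4.1 kcal/mol is the median size of a barrier's move and 0.5 kcal/mol that of a gap's; eight of ten gaps move by 1.2 kcal/mol or less; the order that is called at B3LYP-D3(BJ)/def2-SVP, in 74 pairs, stands at ωB97M-V/def2-TZVP in 60, is turned round in none and is too close to call in 14; this pair is one of those counted.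

Where a further pair of the class comes in, the gap at ωB97M-V/def2-TZVP is usually found within 1.2 kcal/mol of the gap at B3LYP-D3(BJ)/def2-SVP; the barriers themselves move at least twice as far: 4.1 kcal/mol in the median against 0.5 kcal/mol; how true either level is lies outside these numbers.

Here the gap moves by 0.1 kcal/mol, which is within the allowance of 1.2 kcal/mol; the methoxy member has the lower barrier at B3LYP-D3(BJ)/def2-SVP and at ωB97M-V/def2-TZVP alike: the order holds.

How often such an estimate holds was counted on some computed cases of the class; for further cases it may hold less often.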